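Take `CCOC(=O)[C:9]1=[C:3](C(=O)OC)[CH2:8][N:7]=[N:2][CH2:5]1>>CCOC(=O)[C:9]([C:3](C(=O)OC)=[CH2:8])=[CH2:5].[N:7]#[N:2]` and start with the bonds that have to be broken: C8-N7 and C5-N2. The step drawn here, read from left to right, is a retro-Diels-Alder loss of dinitrogen from a 3,6-dihydropyridazine to a diene.

What stands on the left? The reactant `CCOC(=O)[C:9]1=[C:3](C(=O)OC)[CH2:8][N:7]=[N:2][CH2:5]1` is a single six-membered ring of four carbon atoms and two neighbouring nitrogen atoms. The nitrogen atoms are N2 and N7, joined by a double bond and carrying no hydrogen. C5 and C8 are the methylene carbons of the ring, with two hydrogens each. C9 and C3 share the carbon-carbon double bond of the ring. What sits on those two carbons? C9 carries the ethyl ester group, and C3 carries the methyl ester group.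

And on the right? You now have two separate molecules. One is dinitrogen, `[N:7]#[N:2]`, made of N2 and N7 alone, and the N2-N7 double bond of the ring has become a triple bond. The other is the open-chain diene `[CH2:8]=[C:3]([C:9](=[CH2:5])C(=O)OCC)C(=O)OC`, with C5, C9, C3 and C8 as its carbon backbone.

Which pairs of atoms are newly joined? None: no pair is bonded on the right that was unbonded on the left. What you do find is a change of bond order along the chain. C8-C3 rises to a double bond, and C9-C5 rises to a double bond. C3-C9 drops to a single bond.

What becomes of C5 and C8? They are the two methylene ends of the diene, C5 on the carbon with the ethyl ester group and C8 on the carbon with the methyl ester group.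

Each reaction energy is the difference between the separate, relaxed molecules of the two sides: what the product side has, less what the reactant side has; throughout this class one molecule becomes two; a single level serves throughout, B3LYP-D3(BJ)/def2-SVP in the gas phase, for geometries and harmonic frequencies too; 298.15 K, every species an ideal gas at 1 atm. This step's reaction energy: -31.1 kcal/mol in electronic energy, -45.2 kcal/mol in free energy; the correction is -14.1 kcal/mol. The entropy term alone comes to -11.6 kcal/mol: two molecules move and turn freely where one did, and what was vibration is now free motion; the rest of the correction, -2.5 kcal/mol, is zero-point energy and thermal enthalpy. For the 8,144 computed steps of whatever class in which one molecule becomes two, the largest with 24 non-hydrogen atoms, the correction has a median of -15.1 kcal/mol, and four in five lie between -17.1 kcal/mol and -13.3 kcal/mol; so a step of no known class is estimated by its electronic reaction energy less 15.1 kcal/mol, with 2.0 kcal/mol as the margin. That margin comes from the steps counted, most of which lose a small molecule, and does not hold for every class: many steps that split a molecule take off about 18 kcal/mol. The 345 steps counted for this class have their median correction at -14.8 kcal/mol, and four in five of the corrections lie between -15.4 kcal/mol and -14.1 kcal/mol; the step told here stands at the upper end of that range. On a further step of the class the estimate of the reaction energy in free energy is its electronic reaction energy less 14.8 kcal/mol, give or take 0.7 kcal/mol (how far that range reaches from its median); neither margin says how accurate a reaction energy is at this level: each measures the spread of the correction. For this step the coarser estimate is -46.2 kcal/mol, the computed value -45.2 kcal/mol: 1.0 kcal/mol away, inside the coarser rule's margin of 2.0 kcal/mol. Worked with the class's median, -31.1 kcal/mol less 14.8 kcal/mol comes to -45.9 kcal/mol, 0.7 kcal/mol from the computed -45.2 kcal/mol, inside the class's margin of 0.7 kcal/mol; the nearer estimate is the class's. For steps of this kind the more reliable ωB97M-V/def2-TZVP puts the electronic reaction energy about 5 kcal/mol lower than B3LYP-D3(BJ)/def2-SVP does, which would make it about -36 kcal/mol for this step.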